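`Fc1cc(F)cc(/[N:7]=[CH:2]/[CH:5]=[N+:8]=[N-:3])c1`

The one bond you have to make is N7-N3, and you can find both atoms in the reaction as drawn: `Fc1cc(F)cc(/[N:7]=[CH:2]/[CH:5]=[N+:8]=[N-:3])c1>>Fc1cc(F)cc(-[n:7]2[n:3][n:8][cH:5][cH:2]2)c1`. The step drawn here, read from left to right, is a ring closure of an alpha-diazoimine to a 1,2,3-triazole. What has to happen to the other bonds on the way? N7-C2 and C5-N8 each drop to a single bond, and C2-C5 gains double-bond character. Now take the reactant, an open chain, and walk along it. What sits on N7? A phenyl ring with two fluorine atoms, both meta to N7. N7 is the imine nitrogen, double-bonded to C2. C2 carries one hydrogen and is joined by a single bond to C5. C5 also carries one hydrogen and is the carbon of the diazo group, whose inner nitrogen N8 bears the formal positive charge and whose outer nitrogen N3 bears the formal negative charge. And the product? A five-membered ring of N7, N3, N8, C5 and C2, uncharged as drawn.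

A solvent model enters by single points alone, on the geometries optimised in the gas phase; the barriers told here are electronic energies, all at B3LYP-D3(BJ)/def2-SVP; the zero of every barrier is the reactant at its lowest located minimum. The barrier of this step is 8.7 kcal/mol in a conductor-like polarizable continuum model of acetonitrile, 7.9 kcal/mol in the SMD (solvation model based on density) continuum model of acetonitrile: a change of -0.8 kcal/mol. Across the 92 steps counted in this class, the median shift of the barrier is -0.6 kcal/mol; eight of ten lie between -0.7 kcal/mol and -0.4 kcal/mol; this step is one of the counted; it lies below that span. As for a further step of this class, its barrier in the conductor-like model of acetonitrile less 0.6 kcal/mol stands for the one in the SMD model of acetonitrile, in most cases within 0.2 kcal/mol, the span's greatest distance from the median; the margin takes up the spread of the shift: how near a continuum model comes to a real solvent is another matter. For the step at hand, 8.7 kcal/mol less 0.6 kcal/mol gives 8.1 kcal/mol, beside 7.9 kcal/mol computed in the SMD model of acetonitrile, and that leaves 0.2 kcal/mol, inside the margin; the barrier in the conductor-like model of acetonitrile, left as it is, lies 0.8 kcal/mol from the value computed in the SMD model of acetonitrile; a step past the span's end nearer the median may still be inside the margin, which goes by the longer side.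

How often such an estimate holds was counted on some computed cases of the class; for further cases it may hold less often.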